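In `CN(C)C(=O)[C@H:3]1[CH2:4][N:9](C)[C:8]1=O>>CN(C)C(=O)[CH:3]=[CH2:4].C[N:9]=[C:8]=O`, C3-C8 and C4-N9 are the bonds that have to break. The step drawn here, read from left to right, is a [2+2] cycloreversion of a beta-lactam to an alkene and an isocyanate. Look at the left side, and what do you find? You have one molecule, `CN(C)C(=O)[C@H:3]1[CH2:4][N:9](C)[C:8]1=O`, with a four-membered ring that holds one nitrogen. What sits on that ring? C3 is drawn as a stereocentre, with one hydrogen and a dimethylamide group on it. C4 is a methylene carbon. N9 carries a methyl group, and C8 carries the carbonyl oxygen of the lactam. Now look at the right side, where you have two separate molecules. The first, `[CH2:4]=[CH:3]C(=O)N(C)C`, is an alkene with the dimethylamide group on C3 and a methylene end at C4. The second, `C[N:9]=[C:8]=O`, is methyl isocyanate, with the methyl group on N9 and the oxygen on C8. Which bonds are new on the product side? You will find no pair of atoms joined that was apart on the left. Instead, C3-C4 rises to a double bond, and N9-C8 rises to a double bond. C8 has two double bonds on the right, one to N9 and one to oxygen.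

Reaction energies are differences between the separate, relaxed molecules of the two sides; the geometries come from B3LYP-D3(BJ)/def2-SVP and stay the same at both levels; the comparison is of electronic energies in the gas phase. The reaction energy of this step is 18.6 kcal/mol at M06-2X/def2-TZVP, 21.0 kcal/mol at ωB97M-V/def2-TZVP: the reaction energy shifts by +2.4 kcal/mol. Among the 46 steps counted for this class, the shift has a median of +2.5 kcal/mol, eight of ten from +1.6 kcal/mol to +3.2 kcal/mol; among those counted, this step lies inside that span. With a further step of this class in hand, the class's rule gives its reaction energy at ωB97M-V/def2-TZVP as the one at M06-2X/def2-TZVP plus 2.5 kcal/mol; the margin is 0.9 kcal/mol, that span's farthest reach from its median; what the margin covers is the shift's spread among the counted steps, not the error of either level. This step by the rule: 18.6 kcal/mol plus 2.5 kcal/mol comes to 21.1 kcal/mol; the calculation at ωB97M-V/def2-TZVP has 21.0 kcal/mol; the difference, 0.1 kcal/mol, is inside the margin.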